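I begin with the drawing: `C[C@]12C[C@@]34C=CC(=O)[C@@](C)(CCNC(=O)Oc5c(O)c(C(=O)O)c[c:8]c5OC[CH:9]=[CH2:2])[C@@H]3[C@H](C[C@@H]1C4)O2>>C[C@]12C[C@@]34C=CC(=O)[C@@](C)(CCNC(=O)Oc5c(O)c(C(=O)O)c[c:8]6c5OC[CH:9][CH2:2]6)[C@@H]3[C@H](C[C@@H]1C4)O2`. C8 is a carbon of the ring that bears the carboxylic acid, and it carries the unpaired electron. One neighbour of C8 is a ring carbon with one hydrogen. The other is the ring carbon bearing the allyl ether oxygen. A methylene group joins that oxygen to C9. C9 is double-bonded to the terminal carbon C2.

The step is an attack of an aryl radical on an allyl group that makes a six-membered ring.

What must change? C2-C8 forms. C2-C9 drops to a single bond. In the product as drawn, the unpaired electron sits on C9.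

What would one predict from this? The forecaster reasoned that an aryl radical should be very reactive. It expected a strongly exothermic addition with an early transition state. The short tether should add a penalty because the radical orbital would have to reach the far end of the double bond. The forecaster thought the large terpenoid part too remote to matter. The barrier should come from the balance of those two pulls. The forecaster expected a long C2-C8 at the saddle. The closing ring should pull it slightly tighter than an open addition would.

Now I set the pictures side by side. The reactant has C2-C9 of length 1.32 Å at the path's reactant end. The saddle point has C2-C8 at 2.31 Å at the transition state and C2-C9 measuring 1.34 Å in the transition structure. The forecast of 2.31 Å for C2-C8 turned out right to the printed digit. The product has C2-C8 of length 1.51 Å in the path's last minimum and C2-C9 measuring 1.48 Å at the path's end.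

Next I ask how high the climb is. For the energies, counting starts at the path's first minimum, in gas-phase electronic energy. The energies and geometries were obtained with a neural network potential, OrbMol v2. This closure has a 10.7 kcal/mol barrier. The blind forecast of 8.5 kcal/mol for the barrier lay 2.2 kcal/mol too low. Where does the step finish? I write down a reaction energy that comes to -35.8 kcal/mol from start to end of the path. The path began from a single starting conformer. The potential imitates ωB97M-V/def2-TZVPD.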